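The reactant `CO[C@@H:2]1[C:3](=O)[CH:7]=[C:6]1C[Si](C)(C)C` holds a four-membered carbon ring with a ketone. C2 bears a methoxy group and one hydrogen and stands next to the carbonyl carbon C3. C6 bears a trimethylsilylmethyl group, and C7, with its one hydrogen, joins C6 through the ring's double bond. As drawn, the step is `CO[C@@H:2]1[C:3](=O)[CH:7]=[C:6]1C[Si](C)(C)C>>CO/[CH:2]=[C:6](/C[Si](C)(C)C)[CH:7]=[C:3]=O`.

As drawn, from left to right, this step is an electrocyclic ring opening of a cyclobutenone to a vinylketene.

C3-C2 breaks, C3-C7 rises to a double bond, C6-C2 rises to a double bond, and C7-C6 drops to a single bond. The forecaster pictured C2 and C3 turning in a conrotatory sense. It inferred from the product that the methoxy group would have to swing inward, toward the ketene arm. It reasoned that a strong donor would much prefer the outward rotation, so the inward path should carry a barrier above that of an outward opening. The trimethylsilylmethyl group was expected to help slightly, since the forecaster pictured it as remote from the termini. The forecaster reasoned that the gain from opening the ring would be balanced by the loss of the conjugated enone and the formation of a ketene. It thought that the methoxy group would give some push-pull stabilization through the diene. It judged that the inward placement would cost a little. The forecaster concluded that the step should come out slightly uphill.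

Barriers are counted from the reactant at its lowest located minimum; unless something else is named they are given in electronic energy, in the gas phase, at ωB97M-V/def2-TZVP//B3LYP-D3(BJ)/def2-SVP. For this step the calculation gives a barrier in electronic energy above the reactant at its lowest located minimum at ωB97M-V/def2-TZVP//B3LYP-D3(BJ)/def2-SVP in the gas phase that comes to 37.2 kcal/mol. The blind forecast of 31.0 kcal/mol for the barrier in electronic energy above the reactant at its lowest located minimum at ωB97M-V/def2-TZVP//B3LYP-D3(BJ)/def2-SVP in the gas phase came out 6.2 kcal/mol too low.

A second count of the same saddle point yields a barrier in electronic energy above the minimum at the reactant end of the path at ωB97M-V/def2-TZVP//B3LYP-D3(BJ)/def2-SVP in the gas phase that comes to 37.1 kcal/mol.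

The next thing to vary is the level of theory, with the structures left untouched. Keeping the structures of the saddle point and of the minima on both sides as B3LYP-D3(BJ)/def2-SVP gave them, the barrier in electronic energy above the reactant at its lowest located minimum in the gas phase is 34.2 kcal/mol at B3LYP-D3(BJ)/def2-SVP, 32.1 kcal/mol at B3LYP-D3(BJ)/def2-TZVP, 36.5 kcal/mol at M06-2X/6-311+G(d,p) and 37.2 kcal/mol at ωB97M-V/def2-TZVP. Taking the geometry's own level as the reference, going from B3LYP-D3(BJ)/def2-SVP to B3LYP-D3(BJ)/def2-TZVP//B3LYP-D3(BJ)/def2-SVP, in electronic energy in the gas phase, lowers the barrier, counted from the reactant at its lowest located minimum, by 2.1 kcal/mol. In the same comparison, going from B3LYP-D3(BJ)/def2-SVP to M06-2X/6-311+G(d,p)//B3LYP-D3(BJ)/def2-SVP, in electronic energy in the gas phase, raises the barrier, counted from the reactant at its lowest located minimum, by 2.3 kcal/mol.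

What remains is where the step leads. The step has a reaction energy of 0.9 kcal/mol in electronic energy between the minima at the two ends of the path at ωB97M-V/def2-TZVP//B3LYP-D3(BJ)/def2-SVP in the gas phase. It also has a reaction energy of 0.9 kcal/mol in electronic energy between the separate, relaxed molecules of the two sides at ωB97M-V/def2-TZVP//B3LYP-D3(BJ)/def2-SVP in the gas phase. The same path carries a reaction energy of -0.9 kcal/mol in electronic energy between the minima at the two ends of the path at B3LYP-D3(BJ)/def2-SVP in the gas phase. The blind forecast of 2.0 kcal/mol for the reaction energy in electronic energy between the separate, relaxed molecules of the two sides at ωB97M-V/def2-TZVP//B3LYP-D3(BJ)/def2-SVP in the gas phase came out 1.1 kcal/mol too high, which counts as a hit.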